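`Br[C:7]([CH:2]=[CH2:8])=[CH2:3].C[C:6]([N+](=O)[O-])=[CH2:4]`

Student: If I quote a barrier for this cycloaddition, how does the number depend on the level I name with it?

Start with the ring of six reacting atoms at the saddle point: C8, C2, C7 and C3 from the bromodiene `Br[C:7]([CH:2]=[CH2:8])=[CH2:3]`, C6 and C4 from the nitroalkene `C[C:6]([N+](=O)[O-])=[CH2:4]`. All the bonds that change lie in this ring. C8-C4 forms and C3-C6 forms. C2-C7 rises to a double bond. C8-C2 drops to a single bond, C7-C3 drops to a single bond, and C4-C6 drops to a single bond. C7 carries the bromine; C6 carries both the methyl group and the nitro group. The outcome is the cyclohexene `C[C@@]1([N+](=O)[O-])CCC=C(Br)C1`, and the approach located in the calculation is the exo one.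

The saddle point and the minima on both sides of it were optimised at B3LYP-D3(BJ)/def2-SVP in the gas phase. The two other levels are single points on those same structures. That leaves your question in a sharper form. What does going from the geometry's own level to each of the others do to the barrier? And how high is the barrier at each of them?

Before any energy, one convention: what follows is electronic energy at B3LYP-D3(BJ)/def2-SVP in the gas phase wherever nothing else is named, with each barrier counted from the separated molecules.

Take the shifts before the barriers themselves, beginning with the level that keeps the same functional name. In electronic energy in the gas phase, the change from B3LYP-D3(BJ)/def2-SVP to B3LYP/6-31G(d)//B3LYP-D3(BJ)/def2-SVP raises the barrier, counted from the separated molecules, by 9.3 kcal/mol (this shift includes the effect of dropping the dispersion correction). Then comes the level with the other functional name and the triple-zeta basis. In electronic energy in the gas phase, the change from B3LYP-D3(BJ)/def2-SVP to PBE0-D3(BJ)/def2-TZVP//B3LYP-D3(BJ)/def2-SVP raises the barrier, counted from the separated molecules, by 1.5 kcal/mol.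

Now the barriers, in the same order of levels. For the geometry's own level the calculation gives a barrier of 10.2 kcal/mol in electronic energy above the separated molecules at B3LYP-D3(BJ)/def2-SVP in the gas phase. The single point that comes next yields a barrier of 19.5 kcal/mol in electronic energy above the separated molecules at B3LYP/6-31G(d)//B3LYP-D3(BJ)/def2-SVP in the gas phase. The remaining single point has a barrier of 11.7 kcal/mol in electronic energy above the separated molecules at PBE0-D3(BJ)/def2-TZVP//B3LYP-D3(BJ)/def2-SVP in the gas phase.

The reaction energies belong in a paragraph of their own, again level by level. The optimised structures come with a reaction energy of -49.9 kcal/mol in electronic energy between the separate, relaxed molecules of the two sides at B3LYP-D3(BJ)/def2-SVP in the gas phase. On the same structures there is a reaction energy of -41.0 kcal/mol in electronic energy between the separate, relaxed molecules of the two sides at B3LYP/6-31G(d)//B3LYP-D3(BJ)/def2-SVP in the gas phase. The list closes with a reaction energy of -53.1 kcal/mol in electronic energy between the separate, relaxed molecules of the two sides at PBE0-D3(BJ)/def2-TZVP//B3LYP-D3(BJ)/def2-SVP in the gas phase.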